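Both reactions are drawn with the same alkene, `C/[CH:1]=[CH:5]/OC`, which carries a methoxy group on C5 and a methyl group on C1. In the hydrogen member its partner is `[CH2:4]=[N+:9]([CH2-:6])C`, with N9 between the two carbon ends C4 and C6 and a methyl group on N9. In the acetyl member the partner is `[CH2-:6]/[N+:9](C)=[CH:4]\[C:2](C)=O`, drawn with the same formal positive charge on N9 and the same formal negative charge on C6. The one difference sits on C4, where an acetyl group replaces a hydrogen, its carbonyl carbon C2 bonded directly to that atom. C4 is an atom that gains a bond, so the change stands on a reacting atom and not merely next to one. The hydrogen member as drawn is `C[N+:9](=[CH2:4])[CH2-:6].CO/[CH:5]=[CH:1]/C>>CO[C@@H:5]1[CH2:6][N:9](C)[CH2:4][C@H:1]1C`. Two bonds form, C4-C1 and C6-C5. The product is a five-membered ring containing N9.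

What the drawings leave open is what the acetyl group does to the barrier. The forecaster reasoned that the unsubstituted partner would sit high in energy, and that little distortion would be needed to reach the transition state. It reasoned that the acetyl group would spread negative charge into the carbonyl and stabilise the starting material. The forecaster expected part of that stabilisation to be given up as C4 bonds to C1. It argued that the pull of electron density from the carbon ends would help the interaction with the alkene, and that this gain would be smaller than the loss. The forecaster concluded that the hydrogen member would have the lower barrier, and it guessed a size for the gap.

Unless something else is named, an energy here is an electronic energy at ωB97M-V/def2-TZVP on geometries from B3LYP-D3(BJ)/def2-SVP in the gas phase and a barrier is counted from the separated molecules. The members are compared by their endo transition states, and the exo ones are left out. Endo and exo go by the alkene's methyl group here, and not by its ether group. The blind forecast that the hydrogen member would have the lower barrier holds: the barrier in electronic energy above the separated molecules at ωB97M-V/def2-TZVP//B3LYP-D3(BJ)/def2-SVP in the gas phase for the acetyl member, 11.5 kcal/mol, is higher than that for the hydrogen member, 4.0 kcal/mol. On the width of the gap, the blind forecast of 5.0 kcal/mol for the gap by which the hydrogen member would lie below the other, both barriers taken in electronic energy above the separated molecules at ωB97M-V/def2-TZVP//B3LYP-D3(BJ)/def2-SVP in the gas phase, came out 2.5 kcal/mol too small. Set as a difference, the barrier in electronic energy above the separated molecules at ωB97M-V/def2-TZVP//B3LYP-D3(BJ)/def2-SVP in the gas phase of the acetyl member lies 7.5 kcal/mol above that of the hydrogen member.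

By bond order is meant the Wiberg bond order in the IAO basis, at B3LYP-D3(BJ)/def2-SVP. The acetyl group stands on C4. The bond to take up now is C4-C1, which forms at that atom. C4-C1 at the transition state of the hydrogen member, 2.36 Å, is shorter than that bond at the transition state of the acetyl member, 2.47 Å. In terms of bond order, the share of its change in bond order that C4-C1 has made at the transition state of the hydrogen member, 26%, and that at the transition state of the acetyl member, 27%, are about the same. The other new bond, C6-C5, joins C6 to the carbon with the methoxy group. C6-C5 at the transition state of the hydrogen member, 2.54 Å, is longer than that bond at the transition state of the acetyl member, 2.10 Å. The share of its change in bond order that C6-C5 has made at the transition state of the hydrogen member, 23%, is smaller than that at the transition state of the acetyl member, 45%. Read within each structure, C4-C1 and C6-C5 are about equally far along at the transition state of the hydrogen member, and at the transition state of the acetyl member, C6-C5 is further along than C4-C1. The transition state is early in both members.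

Where the step ends is a separate question: the reaction energy in electronic energy between the separate, relaxed molecules of the two sides at ωB97M-V/def2-TZVP//B3LYP-D3(BJ)/def2-SVP in the gas phase for the hydrogen member, -70.5 kcal/mol, is lower than that for the acetyl member, -54.6 kcal/mol. A second set of energies is available for the same structures: the barrier in electronic energy above the separated molecules at B3LYP-D3(BJ)/def2-SVP in the gas phase for the hydrogen member, 0.8 kcal/mol, is lower than that for the acetyl member, 6.4 kcal/mol.

Does the barrier go along with the C6-C5 distance at the transition state?

In this pair the lower barrier in electronic energy above the separated molecules at ωB97M-V/def2-TZVP//B3LYP-D3(BJ)/def2-SVP in the gas phase goes with the longer C6-C5 distance at the transition state.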